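`[CoH:6]<-1(<-[C-:3]#[O+])(<-[CH2:2]=[CH:4]1[C@@H]1[C@H]([C@@H](O)[C@H](n2c3c(nc2)c(NOC)nc(n3)Cl)O1)O)(<-[C-]#[O+])<-[P:5](C)(c1ccccc1)C`

Directly on the cobalt sit a hydride, H6, and a side-on alkene, C2-C4, and out on C4 hangs a ribose ring carrying a substituted chloropurine. Let us put this cobalt hydride of a vinyl nucleoside on the board: `[CoH:6]<-1(<-[C-:3]#[O+])(<-[CH2:2]=[CH:4]1[C@@H]1[C@H]([C@@H](O)[C@H](n2c3c(nc2)c(NOC)nc(n3)Cl)O1)O)(<-[C-]#[O+])<-[P:5](C)(c1ccccc1)C>>[Co:6](<-[C-]#[O+])(<-[P:5](c1ccccc1)(C)C)(<-[C-:3]#[O+])[C@H:4]([C@H]1O[C@@H](n2cnc3c(NOC)nc(nc23)Cl)[C@@H]([C@@H]1O)O)[CH3:2]`. As drawn, the step is an insertion of an alkene into a cobalt-hydrogen bond that gives the branched alkyl. What else does the metal hold? In the starting complex Co6 bears dimethylphenylphosphine and two carbon monoxide ligands. OrbMol v2 (a neural network potential) produced coordinates and energies; OrbMol v2 approximates ωB97M-V/def2-TZVPD, and a small network taught at that level on similar steps corrected both geometries and energies. C2-H6 forms while Co6-H6 and Co6-C2 turn into an agostic contact. All three points were calculated as singlets, and one arrangement of the ligands was computed. No other reactive group of the molecule was examined.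

The forecaster had the structures, the type of step, the method and a remark on the start, but no number. The forecaster read the start as a saturated hydride whose alkene was out of line with the cobalt-hydrogen bond, and it reasoned that lining them up would cost energy and some back-donation. It judged that the strong pull of the phosphine opposite H6 would leave the hydride mobile, which kept the barrier modest, though above that of an already aligned alkene. It also expected the secondary carbon C4, with its sugar, to add some crowding beside the metal and the phosphine. It reasoned that the electron-short alkyl lost the side-on hold of the alkene but won much back through the new cobalt-carbon bond, a strong carbon-hydrogen bond and probably an agostic contact. The forecaster expected a roughly thermoneutral step, tilted slightly uphill by that crowding. For the saddle point it pictured a late-forming agostic structure, with H6 still near cobalt, Co6-H6 stretched only modestly and C2-H6 well short of a finished bond.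

Now we turn to the calculation and begin at the metal. At the start the alkene lies across the line from Co6 to H6, so its turn is part of the climb. What does the climb cost? The zero is the first minimum, with gas-phase electronic energy. We find an 8.8 kcal/mol barrier. The path started from one starting conformer. The step ends 4.9 kcal/mol above its start, and that leaves a return barrier of 3.9 kcal/mol. The electronic energies include no zero-point energy, and a hydrogen moves in this step.

Let us follow the hydrogen on its way from the metal to C2. At the top C2-H6 is 1.67 Å, at the finish 1.21 Å, and Co6-H6 comes to 1.49 Å at the top, against 1.46 Å at the outset and 1.65 Å at the finish. Co6-C2 is 2.05 Å at the outset, 2.11 Å at the top and 2.14 Å at the finish, and C4-C2 is 1.40 Å at the outset, 1.40 Å at the top and 1.48 Å at the finish. Next we check the atoms that stay on the cobalt. At the top Co6-C4 is 2.08 Å, at the finish 1.97 Å, and Co6-P5 goes from 2.23 Å at the outset to 2.19 Å at the top and to 2.16 Å at the finish. Co6-C3 is 1.77 Å at the outset, 1.79 Å at the top and 1.82 Å at the finish. At the end H6 and C2 are held by Co6 in an agostic contact, which the drawing does not show. On Co6, P5 starts opposite H6, and at the end it still stands opposite H6.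

Now we hold the forecast up against the board. The guess of 10.0 kcal/mol for the barrier came out 1.2 kcal/mol too high, and the forecast of 1.0 kcal/mol for the end minus the start proved 3.9 kcal/mol too low. On C2-H6 at the saddle the forecaster named 1.70 Å, which is 0.03 Å too long, and the guess of 1.53 Å for Co6-H6 at the transition state ended up 0.04 Å too long. The calculation did not choose which carbon ends on cobalt; the drawing set it.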